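The bonds to be made and broken go by the atom labels in this drawing: `[CH:4]#[N+:8][CH2-:7].COC(OC)[C:3]#[CH:6]>>COC(OC)[C:3]1=[CH:6][CH2:7][N:8]=[CH:4]1`. The step drawn here, read from left to right, is a 1,3-dipolar cycloaddition of a nitrile ylide to an alkyne. Two bonds form, C4-C3 and C7-C6. No atom loses its link to a neighbour outright: C3-C6, a triple bond in the alkyne, is a double bond in the product, and the triple bond between C4 and N8 is a double bond there as well. The ylide `[CH:4]#[N+:8][CH2-:7]` is a chain of three heavy atoms. C4 at one end carries one hydrogen, N8 in the middle carries the formal positive charge, and C7 is a methylene end with the formal negative charge. Its partner `[CH:6]#[C:3]C(OC)OC` is a terminal alkyne: C6 carries the alkyne hydrogen, and C3 carries an acetal carbon, which bears one hydrogen and two methoxy groups. The product `COC(OC)[C:3]1=[CH:6][CH2:7][N:8]=[CH:4]1` is a neutral five-membered ring of four carbons and one nitrogen. In that ring, C7 is a methylene carbon bonded to N8 and C6, C6 carries one hydrogen, C4 carries one hydrogen and is bonded to C3, and C3 carries the acetal carbon. Reaction energies are differences between the separate, relaxed molecules of the two sides; both levels are run on one set of geometries, from B3LYP-D3(BJ)/def2-SVP; electronic energies in the gas phase are used throughout. This step's reaction energy reads -90.0 kcal/mol at B3LYP/def2-SVP and -95.8 kcal/mol at B3LYP-D3(BJ)/def2-SVP: the reaction energy shifts by -5.8 kcal/mol. Within the class, over 296 counted steps, the shift has its median at -7.3 kcal/mol; -9.4 kcal/mol to -5.8 kcal/mol holds eight of ten; among those counted, this step lies at the upper end of that span. With a further step of this class in hand, the class's rule gives that step's reaction energy at B3LYP-D3(BJ)/def2-SVP as the one at B3LYP/def2-SVP less 7.3 kcal/mol; 2.1 kcal/mol is the margin (how far that span reaches from its median); that margin is on the change of level alone. This step by the rule: -90.0 kcal/mol less 7.3 kcal/mol comes to -97.3 kcal/mol; the calculation at B3LYP-D3(BJ)/def2-SVP has -95.8 kcal/mol, a gap of 1.5 kcal/mol, inside the margin.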